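Which bonds, named by their atom labels, have to be made and broken in `CC(C)/[CH:6]=[S+:9]/[O-:2].c1coc([CH:1]=[CH2:4])c1>>CC(C)[C@@H:6]1[S:9][O:2][C@H:1](c2ccco2)[CH2:4]1`?

The step drawn here, read from left to right, is a 1,3-dipolar cycloaddition of a sulfine (a thiocarbonyl oxide) to an alkene. This sulfine has two forms, and this step starts from the one with the larger group on carbon across from the oxygen; its barrier and reaction energy count from that form alone.

Two bonds form: C6-C4 joins the two molecules at carbon, and O2-C1 joins them through oxygen. C6-S9, drawn double in the sulfine, drops to a single bond. C4-C1, the double bond of the alkene, drops to a single bond as well.

What are the two molecules, and what sits at their reacting atoms? The sulfine is a chain of three atoms, C6, S9 and O2, with a formal positive charge on S9 and a formal negative charge on O2. C6 carries one hydrogen and an isopropyl group. The alkene is a vinyl group on a furan ring. C4 is its methylene end, and C1 carries one hydrogen and the furan ring, attached through the ring carbon next to the ring oxygen.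

What is new in the product? Its five-membered ring holds sulfur and oxygen bonded to each other, and the formal charges on S9 and O2 are gone. C6 and C1 are now stereocentres as drawn, C6 bearing the isopropyl group and C1 the furan ring.

One level throughout, B3LYP-D3(BJ)/def2-SVP, geometries and harmonic frequencies included; 298.15 K, ideal gases at 1 atm each; in this class two molecules meet at the saddle point; each barrier is taken from the separated molecules. The Gibbs free energy of activation is the electronic barrier plus the changes in zero-point energy and thermal enthalpy, plus the entropy term, which is minus the temperature times the change in entropy. In electronic energy the barrier is 3.0 kcal/mol, in free energy 17.7 kcal/mol: this step's correction comes to +14.7 kcal/mol. Two molecules become one unit at the saddle point, so free motion turns into vibration: the entropy term alone comes to +13.9 kcal/mol.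

Counted over 491 of the class's steps, the correction has a median of +14.9 kcal/mol; the middle four fifths reach from +14.0 kcal/mol to +15.8 kcal/mol; the step told here lies inside that range. The rule to carry over: electronic barrier plus 14.9 kcal/mol gives the barrier in free energy, within 0.9 kcal/mol for at least four in five counted steps. Applied here the rule yields 17.9 kcal/mol, the calculation 17.7 kcal/mol; that leaves 0.2 kcal/mol, which is inside the margin. Oxidised sulfur needs a larger basis than def2-SVP. With the geometries unchanged, a better level, ωB97M-V/def2-TZVP, gives this step an electronic barrier of 13.9 kcal/mol.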